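What can anyone know before a single energy exists? The forecaster saw the structures and the bonds that change. It saw no number of the calculation. The step as drawn is `CC[CH:1]=[N+:5]=[N-:2].COC[C:8]#[CH:4]>>CC[C@H:1]1[N:5]=[N:2][C:8](COC)=[CH:4]1`. As drawn, from left to right, this step is a 1,3-dipolar cycloaddition of a diazo compound to an alkyne. Partner A is `CC[CH:1]=[N+:5]=[N-:2]`, which bears C1, N2 and N5, and partner B is `[CH:4]#[C:8]COC`, which bears C4 and C8.

Read off the drawing, C1 bears an ethyl group, C8 bears a methoxymethyl group and C4 bears a hydrogen. The bonds C1-C4 and N2-C8 form. The product is a ring of five atoms, with C1, N5, N2, C8 and C4 in turn. What remains to be asked at this point? How high the barrier stands, how long the two forming bonds are at the transition state, and where on the path that point lies.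

The forecaster reasoned that partner A would be a nucleophilic dipole with its largest coefficient on C1. It reasoned that the ethyl group would push further electron density onto that carbon. C4 should be the more electrophilic end of the alkyne, and C1 should pair with it naturally. The forecaster expected C1-C4 to be the shorter forming bond at the transition state. It expected N2-C8 to be the longer one because the nitrogen end would be the poorer donor and C8 the more substituted carbon. The forecaster judged that the ethyl group would ease the barrier slightly and that the substituent on the alkyne would do little. It reasoned that the transition state should lie early because the step would be strongly exothermic and the forming bonds would stay long.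

Each of those claims needs a number to answer it, and the climb is the place to begin. Before any energy, the terms: the level is ωB97M-V/def2-TZVP//B3LYP-D3(BJ)/def2-SVP in the gas phase, the energies are given in electronic energy and a barrier is counted from the complex of the two partners, unless something else is named. The calculation gives a 15.2 kcal/mol barrier at ωB97M-V/def2-TZVP//B3LYP-D3(BJ)/def2-SVP in the gas phase, in electronic energy, above the complex of the two partners. The blind forecast of 17.0 kcal/mol for the barrier in electronic energy above the complex of the two partners at ωB97M-V/def2-TZVP//B3LYP-D3(BJ)/def2-SVP in the gas phase turned out 1.8 kcal/mol too high, which counts as a hit. The step as a whole carries a -56.9 kcal/mol reaction energy at ωB97M-V/def2-TZVP//B3LYP-D3(BJ)/def2-SVP in the gas phase, in electronic energy, between the minima at the two ends of the path.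

What does the saddle point look like? The optimised structure has a C1-C4 distance of 2.23 Å at the transition state. The forecast of 2.22 Å for C1-C4 turned out 0.01 Å too short, which counts as a hit. At the nitrogen end of the new ring, the same structure has an N2-C8 distance of 2.41 Å. The forecast of 2.50 Å for N2-C8 turned out 0.09 Å too long, which counts as a hit. For scale, the path ends with a C1-C4 distance of 1.49 Å at the product end of the path and an N2-C8 distance of 1.43 Å.

Is there any stop on the way? Along the path the bonds change in one stage.

That leaves the question of where on the path the saddle point lies, and a distance needs a scale before it can answer that. Bond orders supply one. The bond orders are of Wiberg's kind, in the IAO basis and the charges are IAO charges, at B3LYP-D3(BJ)/def2-SVP. The two new bonds stand at a C1-C4 bond order of 0.30 at the transition state and an N2-C8 bond order of 0.22. Inside the partners, the same point has a C1-N5 bond order of 1.31, a C4-C8 bond order of 2.57 and an N5-N2 bond order of 2.29. How far have the new bonds come on their way to the product? C1-C4 has covered 29% of the way to its product bond order, and N2-C8 has covered 20% of the way to its product bond order. On average the two forming bonds stand at 24% of their change in bond order. The blind forecast that the transition state would be early holds: the saddle point is early.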